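The bonds to be made and broken are named by the labels of `Fc1cccc([C@@H:8]2[CH:2]=[CH:5][CH2:6][CH:1]=[CH:10]2)c1>>Fc1cccc(-[c:8]2[cH:2][cH:5][cH:6][cH:1][cH:10]2)c1.[H][H]`: H8-H6 forms, while H8-C8 and C6-H6 break. The step drawn here, read from left to right, is a loss of dihydrogen from a cyclohexa-1,4-diene to an arene. The reactant has a six-membered carbocycle with two ring double bonds, C2-C5 and C1-C10, and two saturated ring carbons, C8 and C6. Each saturated carbon stands between the two double bonds: C8 is bonded to C2 and C10, and C6 is bonded to C5 and C1. C8 carries H8 and a fluorophenyl ring, whose point of attachment stands meta to the carbon bearing fluorine. C6 is a methylene carbon, carrying H6 and one further hydrogen. C2, C5, C1 and C10 each carry one hydrogen. The two hydrogens that leave therefore come from different ring carbons, one from the substituted carbon and one from the methylene carbon, and two ring carbons separate these along either path around the ring. No bond of the fluorophenyl ring stands among those that change, and the carbon-fluorine bond is also untouched. The ring single bonds C8-C2, C8-C10, C5-C6 and C6-C1 gain double-bond character. C2-C5 and C1-C10, the two drawn double bonds of the reactant, become bonds of an arene ring in the product. That product is a fluorinated biphenyl: the new arene ring is joined through C8 to the fluorophenyl ring, C6 bears one hydrogen, and H8 and H6 are bonded to each other as dihydrogen. Barriers from the reactant at its lowest located minimum, in electronic energy, in the gas phase, on geometries optimised at B3LYP-D3(BJ)/def2-SVP. From B3LYP/def2-SVP to B3LYP-D3(BJ)/def2-SVP this step's barrier goes from 47.1 kcal/mol to 45.2 kcal/mol: by -1.9 kcal/mol. In its class, 73 steps computed alike, the same change comes to -2.3 kcal/mol in the median and to between -2.5 kcal/mol and -1.8 kcal/mol in eight of ten: this step lies inside that span. What to allow for on a next step of this class computed alike: 0.5 kcal/mol around the barrier at B3LYP/def2-SVP with the class's median added, as in eight of ten or more of these steps. This step's own sum, 44.8 kcal/mol, misses its barrier at B3LYP-D3(BJ)/def2-SVP by 0.4 kcal/mol: within the allowance.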